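Which groups sit on the reacting atoms? In `O=C1CC[N+:7](=[CH2:3])[N-:8]1` the methylene carbon C3 is double-bonded to the positively charged N7, and N7 is joined to the negatively charged N8, which stands next to the ring carbonyl group. In `C/[CH:4]=[CH:2]\[N+](=O)[O-]` the alkene carbon C2 bears the nitro group and the alkene carbon C4 bears the methyl group.

Which bonds change? The step is drawn as `O=C1CC[N+:7](=[CH2:3])[N-:8]1.C/[CH:4]=[CH:2]\[N+](=O)[O-]>>C[C@@H:4]1[CH2:3][N:7]2CCC(=O)[N:8]2[C@@H:2]1[N+](=O)[O-]`. Two bonds form, C3-C4 and N8-C2. C3-N7 drops to a single bond, and so does C4-C2. As drawn, from left to right, this step is a 1,3-dipolar cycloaddition of an azomethine imine to an alkene.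

How high should the barrier be? The forecaster mistakenly reasoned that the nitro group would make C2 the electron-poor site, which in this nitroalkene is really the far carbon C4, and on that premise expected that the nucleophilic N8 would attack at C2. It expected a low barrier from a strongly nucleophilic dipole meeting a strongly activated alkene.

How far down should the step go? The forecaster reasoned that two new sigma bonds would replace one pi bond and the delocalized dipole. It expected the loss of the dipole's stabilization to temper the energy release. It still expected a strongly downhill step in electronic energy.

Where does the saddle point stand? Throughout, unless the sentence names something else, read every energy as electronic energy at ωB97M-V/def2-TZVP on geometries from B3LYP-D3(BJ)/def2-SVP in the gas phase and every barrier as measured from the separated molecules. In the calculation this saddle point stands at a barrier that comes to 8.0 kcal/mol in electronic energy above the separated molecules at ωB97M-V/def2-TZVP//B3LYP-D3(BJ)/def2-SVP in the gas phase. The blind forecast of 11.0 kcal/mol for the barrier in electronic energy above the separated molecules at ωB97M-V/def2-TZVP//B3LYP-D3(BJ)/def2-SVP in the gas phase came out 3.0 kcal/mol too high.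

How does that number move with the kind of energy? Zero-point energy is the vibrational energy that a molecule keeps even at absolute zero. With it the saddle point stands at a barrier that comes to 9.7 kcal/mol in electronic energy with zero-point energy above the separated molecules at ωB97M-V/def2-TZVP//B3LYP-D3(BJ)/def2-SVP in the gas phase. Next comes a barrier that comes to 9.0 kcal/mol in enthalpy above the separated molecules at ωB97M-V/def2-TZVP//B3LYP-D3(BJ)/def2-SVP in the gas phase. The step then shows a barrier that comes to 23.9 kcal/mol in free energy (harmonic, 1 atm) above the separated molecules at ωB97M-V/def2-TZVP//B3LYP-D3(BJ)/def2-SVP in the gas phase. The treatment of the low modes brings a barrier that comes to 23.8 kcal/mol in free energy (low modes after Grimme, 1 atm) above the separated molecules at ωB97M-V/def2-TZVP//B3LYP-D3(BJ)/def2-SVP in the gas phase. A change of standard state gives a barrier that comes to 22.0 kcal/mol in free energy (harmonic, 1 M) above the separated molecules at ωB97M-V/def2-TZVP//B3LYP-D3(BJ)/def2-SVP in the gas phase, and with the low modes treated as well a barrier that comes to 21.9 kcal/mol in free energy (low modes after Grimme, 1 M) above the separated molecules at ωB97M-V/def2-TZVP//B3LYP-D3(BJ)/def2-SVP in the gas phase.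

From where is the count taken? The two partners also form a complex, and from that starting point the calculation places a barrier that comes to 18.9 kcal/mol in electronic energy above the complex of the two partners at ωB97M-V/def2-TZVP//B3LYP-D3(BJ)/def2-SVP in the gas phase. The same complex, with the low modes treated, gives a barrier that comes to 21.1 kcal/mol in free energy (low modes after Grimme, 1 atm) above the complex of the two partners at ωB97M-V/def2-TZVP//B3LYP-D3(BJ)/def2-SVP in the gas phase.

Where does the step lead? The path ends with a -38.3 kcal/mol reaction energy in electronic energy between the minima at the two ends of the path at ωB97M-V/def2-TZVP//B3LYP-D3(BJ)/def2-SVP in the gas phase. The same path carries a -33.0 kcal/mol reaction energy in electronic energy between the minima at the two ends of the path at B3LYP-D3(BJ)/def2-SVP in the gas phase. The step reaches a -49.1 kcal/mol reaction energy in electronic energy between the separate, relaxed molecules of the two sides at ωB97M-V/def2-TZVP//B3LYP-D3(BJ)/def2-SVP in the gas phase. The blind forecast of -36.0 kcal/mol for the reaction energy in electronic energy between the separate, relaxed molecules of the two sides at ωB97M-V/def2-TZVP//B3LYP-D3(BJ)/def2-SVP in the gas phase came out 13.1 kcal/mol too high.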